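`C[Si](C)(C)O[C:2](=[CH2:3])[CH2:1][Se@:6](C)=[O:9]`

I need C3-O9 made and C1-Se6 broken in this step: `C[Si](C)(C)O[C:2](=[CH2:3])[CH2:1][Se@:6](C)=[O:9]>>C[Si](C)(C)O[C:2]([CH2:3][O:9][Se:6]C)=[CH2:1]`. I commit to reading the drawing atom by atom. C1 is a methylene carbon, bonded to C2 and to Se6. Se6 carries a methyl group and O9, and the drawing gives Se6-O9 as a double bond. C2 carries the trimethylsilyloxy group and is doubly bonded to C3, a methylene end. Now the right-hand side. O9 is bonded to C3 and to Se6, and Se6 keeps its methyl group. C2 keeps the trimethylsilyloxy group, and its double bond now runs to C1. The silicon with its three methyl groups and its oxygen stay the same on both sides.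

Now the other bonds. C2-C1 rises to a double bond. C3-C2 drops to a single bond. Se6-O9 drops to a single bond. As drawn, from left to right, this step is a [2,3]-sigmatropic rearrangement of an allylic sulfoxide or selenoxide (the Mislow-Evans type). The reacting atoms are C1, C2, C3, O9 and Se6, and they form a ring of five atoms at the transition state.

I keep these labels in hand and go on to the path. Now I need a yardstick for energies. The level is B3LYP-D3(BJ)/def2-SVP in the gas phase and the energies are given in electronic energy, unless something else is named; a barrier is counted from the minimum at the reactant end of the path. I need one for the bonds too. The bond orders are of Wiberg's kind, in the IAO basis and the charges are IAO charges. The path has a single stage.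

I take C3-O9 and C1-Se6 and read them on the path. 3% into the stretch of the path in which the bonds change, the electronic energy at B3LYP-D3(BJ)/def2-SVP in the gas phase stands at 3.0 kcal/mol above the minimum at the reactant end of the path; C3-O9 is 2.70 Å long (bond order 0.05), C1-Se6 is 2.13 Å long (0.72).

Where does the transition state lie? The transition state lies at 53% of the stretch of the path in which the bonds change.

How high does it stand? The calculation gives a barrier in electronic energy above the minimum at the reactant end of the path at B3LYP-D3(BJ)/def2-SVP in the gas phase that comes to 11.7 kcal/mol. Beside it stands a barrier in electronic energy above the minimum at the reactant end of the path at ωB97M-V/def2-TZVP//B3LYP-D3(BJ)/def2-SVP in the gas phase that comes to 20.5 kcal/mol.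

How long are C3-O9 and C1-Se6 at that saddle point? 53% into the stretch of the path in which the bonds change, the electronic energy at B3LYP-D3(BJ)/def2-SVP in the gas phase stands at 11.7 kcal/mol above the minimum at the reactant end of the path; C3-O9 is 2.13 Å long (bond order 0.33), C1-Se6 is 2.59 Å long (0.36).

How far have the two bonds come there? The two forming and breaking bonds have made 44% of their change in bond order at the transition state, on average: by that measure (under 40% early, over 60% late) it is central; where it lies on the way, in per cent of the stretch, is another measure.

I turn to C3-O9 and C1-Se6 once more. 99% into the stretch of the path in which the bonds change, the electronic energy at B3LYP-D3(BJ)/def2-SVP in the gas phase stands at 5.3 kcal/mol below the minimum at the reactant end of the path; C3-O9 is 1.47 Å long (bond order 0.91), C1-Se6 is 2.89 Å long (0.05). The point at 99% of that stretch is not the path's end: its energy stands 13.1 kcal/mol above the minimum at the product end of the path. The step carries a -18.4 kcal/mol reaction energy in electronic energy between the minima at the two ends of the path at B3LYP-D3(BJ)/def2-SVP in the gas phase.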